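A: Here is the step as drawn: `O=C1C(c2ccccc2)(C[C@@H](C[N:3](CCC)CCC)O1)c1ccccc1.Fc1ccc(cc1)[CH2:7][Br:9]>>C(C[N+:3](CCC)(C[C@@H]1CC(C(=O)O1)(c1ccccc1)c1ccccc1)[CH2:7]c1ccc(cc1)F)C.[Br-:9]`. N3, in the substrate, carries two propyl groups and a methylene group; that methylene joins it to a ring carbon bonded to the ring oxygen of a cyclic ester, and the same ring holds a carbon with two phenyl groups. N3 bears no hydrogen.

B: And the other partner?

A: In the fluorobenzyl bromide, C7 is a methylene carbon with two hydrogens, the benzene ring and Br9 on it, and the fluorine stands para to C7 on that ring.

B: What has to change between the two sides?

A: N3-C7 forms and C7-Br9 breaks. In the product N3 carries four carbons and a formal positive charge, and Br9 is a bromide anion. In kind, the step is a displacement of halide from an alkyl halide by a tertiary amine.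

B: Then the questions are these. How far apart are N3, C7 and Br9 at the transition state, and how straight is the line through them? Which partner gives up charge there? How high is the barrier?

A: Take the geometry. The optimised structure shows lengths of 1.99 Å for N3-C7 and 2.62 Å for C7-Br9 at the transition state, with an angle N3-C7-Br9 of 160° in the transition structure.

B: What do the two outer structures give for comparison?

A: Beside those stand C7-Br9 at 1.96 Å at the reactant end and N3-C7 at 1.53 Å at the end of the path.

B: And the bonding at the transition state?

A: Here GFN2-xTB yielded charges and Wiberg bond orders. The computation returns an N3-C7 bond order of 0.37 at the saddle, with a C7-Br9 bond order of 0.42.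

B: Now the charge: which partner gives, which receives?

A: The substrate has given up charge at the saddle point, and the fluorobenzyl bromide has taken up charge at the transition state.

B: That leaves the height.

A: The source of both energies and geometries is OrbMol v2, a neural network potential. In what follows, barriers start from the two partners' complex, in gas-phase electronic energy, except where stated. This step has a barrier of 31.5 kcal/mol. The path was followed from a single initial conformer. The potential approximates ωB97M-V with def2-TZVPD.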